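`O=C1CC[N+:7](=[CH2:3])[N-:1]1.CC[C:5](C)=[CH2:6]`

Which bonds have to be made and broken among N1, C3, C5, C6 and N7 in `O=C1CC[N+:7](=[CH2:3])[N-:1]1.CC[C:5](C)=[CH2:6]>>CC[C@:5]1(C)[N:1]2C(=O)CC[N:7]2[CH2:3][CH2:6]1`?

As drawn, from left to right, this step is a 1,3-dipolar cycloaddition of an azomethine imine to an alkene.

Two bonds form: C3-C6 and N1-C5. C3-N7 drops to a single bond, and C6-C5 drops to a single bond.

What does the first molecule bring to these bonds? `[CH2:3]=[N+:7]1CCC(=O)[N-:1]1` is a five-membered ring of N1, N7, two methylene carbons and a carbonyl carbon. N7 carries the positive charge and a double bond to the methylene carbon C3, which stands outside the ring. N1 carries the negative charge and lies between N7 and the carbonyl carbon.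

What does the second molecule bring? `[CH2:6]=[C:5](C)CC` ends in the methylene carbon C6, double-bonded to C5, and C5 bears a methyl group and an ethyl group.

What does the product look like? In `CC[C@@:5]1(C)[CH2:6][CH2:3][N:7]2CCC(=O)[N:1]21` the formal charges are gone. A new five-membered ring runs through N1, C5, C6, C3 and N7 and shares both nitrogen atoms with the old ring. C5 is a stereocentre, drawn with one configuration.

The level is B3LYP-D3(BJ)/def2-SVP throughout, and the kind of energy is electronic; the zero of every barrier is the separated molecules; a solvent model enters by single points alone, on the geometries optimised in the gas phase.

In the gas phase this step's barrier is 3.0 kcal/mol; in a conductor-like polarizable continuum model of acetonitrile it is 7.1 kcal/mol; the shift with the change of medium is +4.1 kcal/mol.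

Across the 221 steps counted in this class, the median shift of the barrier is +3.0 kcal/mol; eight of ten lie between +1.4 kcal/mol and +5.1 kcal/mol; this step is one of the counted; it lies within that span.

Turning to a further step of this class, the barrier in the conductor-like model of acetonitrile is estimated as the one in the gas phase plus 3.0 kcal/mol; the margin on that is 2.1 kcal/mol (so far does the span reach from its median); the margin tells how well the one medium's barrier can stand in for the other's, nothing on the continuum model's accuracy; the margin of this class is larger than half of its median shift (2.1 kcal/mol against 3.0 kcal/mol): in eight of ten counted steps the barrier shifts the same way, by +1.4 kcal/mol at one end and +5.1 kcal/mol at the other.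

Carried out on this step, the rule gives 3.0 kcal/mol plus 3.0 kcal/mol, that is 6.0 kcal/mol, and the calculation in the conductor-like model of acetonitrile has 7.1 kcal/mol, and that leaves 1.1 kcal/mol, inside the margin; with nothing added the gap would be 4.1 kcal/mol.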